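`CO[C:4]([C@H:7](C)[CH2:3][CH:1]=[CH2:8])=[CH2:2]`

Six atoms make up the ring of the reacting atoms at the saddle point of this step: C2, C4, C7, C3, C1 and C8, joined in that sequence and closed by C8-C2, the bond that forms. The shape there is a boat. The reaction as drawn is `CO[C:4]([C@H:7](C)[CH2:3][CH:1]=[CH2:8])=[CH2:2]>>CO/[C:4](=[CH:7]/C)[CH2:2][CH2:8][CH:1]=[CH2:3]`.

In the reactant, C2 and C4 share a double bond, and C4 carries the methoxy group. C7 bears the methyl group and stands between C4 and C3, and C3 is joined to C1, which shares a double bond with C8. Reading across to the product, C8-C2 forms and C3-C7 breaks. C1-C3 rises to a double bond, and C7-C4 rises to a double bond. C8-C1 drops to a single bond, and C4-C2 drops to a single bond. As drawn, from left to right, this step is a Cope rearrangement.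

The saddle point and the minima on both sides were optimised at B3LYP-D3(BJ)/def2-SVP, and every other level here is a single point on those structures. What barrier does the geometry's own level give, and what do the other levels give for this saddle point? How far does each of them stand from the geometry's own level? The level is B3LYP-D3(BJ)/def2-SVP in the gas phase, the energies are given in electronic energy and a barrier is counted from the reactant at its lowest located minimum, unless something else is named. The step has a barrier that comes to 41.0 kcal/mol in electronic energy above the reactant at its lowest located minimum at B3LYP-D3(BJ)/def2-SVP in the gas phase.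

What do the single points give? The first yields a barrier that comes to 44.4 kcal/mol in electronic energy above the reactant at its lowest located minimum at B3LYP/def2-SVP//B3LYP-D3(BJ)/def2-SVP in the gas phase. The second has a barrier that comes to 45.4 kcal/mol in electronic energy above the reactant at its lowest located minimum at M06-2X/def2-TZVP//B3LYP-D3(BJ)/def2-SVP in the gas phase. The third carries a barrier that comes to 42.2 kcal/mol in electronic energy above the reactant at its lowest located minimum at PBE0-D3(BJ)/def2-TZVP//B3LYP-D3(BJ)/def2-SVP in the gas phase.

And the two ends of the path? The two minima carry a reaction energy of 0.7 kcal/mol in electronic energy between the reactant and the product, each at its lowest located minimum at B3LYP-D3(BJ)/def2-SVP in the gas phase. The first single point yields a reaction energy of -0.1 kcal/mol in electronic energy between the reactant and the product, each at its lowest located minimum at B3LYP/def2-SVP//B3LYP-D3(BJ)/def2-SVP in the gas phase. The second has a reaction energy of 1.4 kcal/mol in electronic energy between the reactant and the product, each at its lowest located minimum at M06-2X/def2-TZVP//B3LYP-D3(BJ)/def2-SVP in the gas phase. The third carries a reaction energy of 0.5 kcal/mol in electronic energy between the reactant and the product, each at its lowest located minimum at PBE0-D3(BJ)/def2-TZVP//B3LYP-D3(BJ)/def2-SVP in the gas phase.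

How large is each shift? Take the dispersion term: at B3LYP-D3(BJ)/def2-SVP, in electronic energy, the D3(BJ) dispersion term lowers the barrier, counted from the reactant at its lowest located minimum, by 3.4 kcal/mol. For the next single point, going from B3LYP-D3(BJ)/def2-SVP to M06-2X/def2-TZVP//B3LYP-D3(BJ)/def2-SVP, in electronic energy in the gas phase, raises the barrier, counted from the reactant at its lowest located minimum, by 4.4 kcal/mol. And for the last, going from B3LYP-D3(BJ)/def2-SVP to PBE0-D3(BJ)/def2-TZVP//B3LYP-D3(BJ)/def2-SVP, in electronic energy in the gas phase, raises the barrier, counted from the reactant at its lowest located minimum, by 1.2 kcal/mol.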